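In `CC(C)(C)O[C@:7]1(C)[CH:9]=[CH:3][C:4]1=O>>CC(C)(C)O/[C:7](C)=[CH:9]/[CH:3]=[C:4]=O`, the one bond that has to be broken is C4-C7, and no two atoms that were apart have to be joined. As drawn, from left to right, this step is an electrocyclic ring opening of a cyclobutenone to a vinylketene. The reactant is a four-membered carbocyclic ketone. Its ring runs through C7, C9, C3 and C4, with a double bond between C9 and C3 and the carbonyl oxygen on C4. C7 is the saturated ring carbon: it carries a methyl group and a tert-butoxy group, and it is drawn as a stereocentre of defined configuration. C9 and C3 each bear one hydrogen. The product is an open chain of the same four carbons, with C7 and C4 at its ends. With C4-C7 gone, C4 is bonded to C3 and to its oxygen alone. C4-C3 rises to a double bond, and with the carbonyl group at C4 it makes up the cumulated ketene unit. C3-C9 drops to a single bond. C9-C7 rises to a double bond, drawn with the tert-butoxy oxygen on C7 trans to C3 and the methyl group on C7 cis to C3. C7 is no longer a stereocentre. Both levels are run on one set of geometries, from B3LYP-D3(BJ)/def2-SVP; a reaction energy is the difference between the reactant and the product, each at its lowest located minimum; all energies are electronic energies in the gas phase. At B3LYP-D3(BJ)/def2-SVP this step's reaction energy is -7.6 kcal/mol; at ωB97M-V/def2-TZVP it is -4.1 kcal/mol, a shift of +3.5 kcal/mol. In this class, with 919 steps counted, the shift has its median at +2.6 kcal/mol; +1.2 kcal/mol to +4.1 kcal/mol holds eight of ten; among those counted, this step lies inside that span. Given a further step of the class, the reaction energy at ωB97M-V/def2-TZVP is estimated as the one at B3LYP-D3(BJ)/def2-SVP plus 2.6 kcal/mol; the margin is 1.5 kcal/mol (how far the span above reaches from its median); the margin tells how well the one level can stand in for the other in this class, not how accurate either is. For this step the rule yields -7.6 kcal/mol plus 2.6 kcal/mol, that is -5.0 kcal/mol; at ωB97M-V/def2-TZVP the calculation gives -4.1 kcal/mol; the difference, 0.9 kcal/mol, is inside the margin.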